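`CC(C)/[CH:9]=[N+:7](/C)[CH2-:3].Br[C:10]#[CH:2]>>CC(C)[C@@H:9]1[N:7](C)[CH2:3][CH:2]=[C:10]1Br`

`C/[N+:7]([CH2-:3])=[CH:9]/[C:1](C)=[O:8].Br[C:10]#[CH:2]>>C[N:7]1[CH2:3][CH:2]=[C:10](Br)[C@H:9]1[C:1](C)=[O:8]`

Taken from left to right as drawn, the one reaction is a 1,3-dipolar cycloaddition of an azomethine ylide to an alkyne and so is the other.

The isopropyl member and the acetyl member differ at a single position: an isopropyl group in the one, an acetyl group in the other. On the left-hand side of each reaction stand two molecules. One is the azomethine ylide, a chain of C9, N7 and C3 with a double bond between C9 and N7, a positive formal charge on N7, a negative formal charge on C3 and a methyl group on N7. The other is the alkyne, with a triple bond between C10 and C2 and bromine on C10. On the right-hand side stands one molecule, built around a ring of five atoms: N7, C3, C2, C10 and C9. Two new bonds exist there, C9-C10 and C3-C2, and no pair of atoms has lost its bond. C9-N7 drops to a single bond, C10-C2 drops to a double bond, and the formal charges on N7 and C3 are gone. On each side the changed group sits on C9 itself, one of the atoms whose bonds change. In the acetyl member, its carbonyl carbon C1, double-bonded to O8, is the atom attached to C9.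

For both members the reaction energy is taken between the separate, relaxed molecules of the two sides, right-hand side less left-hand side; which member has the lower, that is the more negative, reaction energy is said only for differences above 1.0 kcal/mol; only the kind of energy changes; level and medium stay B3LYP-D3(BJ)/def2-SVP and the gas phase; structures are not part of the comparison: reactants and products are those of B3LYP-D3(BJ)/def2-SVP, and so are the harmonic frequencies; free energy is meant at 298.15 K, with each molecule as an ideal gas at 1 atm; two molecules end as one in both reactions: translation and rotation are given up for vibration, a loss of entropy that the free energy counts and the electronic energy does not. Taken in electronic energy, the reaction energy is -92.9 kcal/mol in the isopropyl member's case and -75.0 kcal/mol in the acetyl member's: a difference of 17.9 kcal/mol, and the isopropyl member lies lower. The reaction energies in free energy are -75.4 kcal/mol (the isopropyl member) and -59.7 kcal/mol (the acetyl member): the isopropyl member is lower in reaction energy by 15.7 kcal/mol. The acetyl member's reaction energy less the isopropyl member's equals the energy of an exchange on paper, in which the acetyl member's reaction runs forwards and the isopropyl member's backwards. The shifts from electronic energy to free energy are +17.5 kcal/mol (the isopropyl member) and +15.3 kcal/mol (the acetyl member); the difference between the two changes by 2.2 kcal/mol, from +17.9 kcal/mol to +15.7 kcal/mol. The count for this class covers 545 pairs built from 374 reactions: signs aside, the median is 17.7 kcal/mol for a reaction energy's shift and 0.7 kcal/mol for a difference's change, and 1.6 kcal/mol bounds the change in eight pairs out of ten; 468 pairs can be ranked in electronic energy, and in free energy the ranking is unchanged in 429, reversed in none and lost, as too close, in 39; this pair is part of that count. On a further pair from this class, take the difference in free energy to be its value in electronic energy: within 1.6 kcal/mol of that value eight times out of ten; the ranking is kept in 429 of 468 ranked pairs; for a single reaction energy the median shift is 17.7 kcal/mol, two times the difference's 0.7 kcal/mol or more; whether the harmonic treatment is right in itself, these counts do not say. Held against that rule, this pair's difference changes by 2.2 kcal/mol, outside the rule's 1.6 kcal/mol; in electronic energy as in free energy, the lower reaction energy belongs to the isopropyl member.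

How often such an estimate holds was counted on some computed cases of the class; for further cases it may hold less often.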